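Look at what the forecaster saw first: `CC(=O)OCC[S:5]C.C=CC[CH2:7][Cl:6]>>C=CC[CH2:7][S@+:5](C)CCOC(C)=O.[Cl-:6]`. The forecaster thought at once of a neutral sulfide attacking a neutral primary chloride, with ions coming out of neutral partners. The step drawn here, read from left to right, is a bimolecular alkylation of a sulfide by an alkyl halide to a sulfonium salt. Partner A is `C[S:5]CCOC(C)=O`, which bears S5, and partner B is `C=CC[CH2:7][Cl:6]`, which bears Cl6 and C7.

Now read the drawing with care, as you would in an exam. S5 carries a methyl group and a two-carbon chain that ends at the ester oxygen. C7 carries Cl6 and a chain that ends in a terminal double bond. S5-C7 forms and C7-Cl6 breaks.

What should those side groups do? The forecaster reasoned that the ester group should only slightly dampen the sulfur, since it stands two carbons away. The forecaster thought the double bond too remote to help the transition state, and it judged C7 an ordinary unbranched primary carbon. How high should the barrier be? The forecaster judged chloride a moderate leaving group and the sulfide a moderate nucleophile, and it reasoned from those two judgements to one figure.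

And the geometry? The forecaster pictured C7 nearly trigonal, with sulfur and chlorine roughly collinear and both bonds stretched. It reasoned that a sulfur-carbon bond is longer than a carbon-chlorine bond at equilibrium, and that S5-C7 should stay the longer of the two at the saddle point. The forecaster concluded that bond making and bond breaking should be comparably advanced, and that the transition state would be central.

Now turn to the calculation. Along the path the bonds change in one stage. Take the chlorine end: the path opens with C7-Cl6 at 1.84 Å at the reactant end of the path, and the optimised saddle point has C7-Cl6 at 2.43 Å at the transition state. The forecast of 2.35 Å for C7-Cl6 is 0.08 Å shorter than the calculated value and counts as a hit. And the sulfur end? The product end of the path carries S5-C7 at 1.84 Å at the product end of the path, and the saddle point carries S5-C7 at 2.53 Å at the transition state. On the bond to sulfur, the forecast of 2.45 Å for S5-C7 is 0.08 Å shorter than the calculated value and counts as a hit.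

What does all this take in energy? What follows is electronic energy at ωB97X-D/def2-TZVP on geometries from B3LYP-D3(BJ)/ma-def2-SVP (with p functions on hydrogen) in a conductor-like polarizable continuum model of acetonitrile wherever nothing else is named, with each barrier counted from the complex of the two partners; the geometries were optimised in that medium too. The overall balance comes as a reaction energy in electronic energy between the minima at the two ends of the path at ωB97X-D/def2-TZVP//B3LYP-D3(BJ)/ma-def2-SVP (with p functions on hydrogen) in a conductor-like polarizable continuum model of acetonitrile that comes to -1.8 kcal/mol. Now pull the saddle point apart into its two partners. The electronic distortion energy of partner A at B3LYP-D3(BJ)/ma-def2-SVP (with p functions on hydrogen) in a conductor-like polarizable continuum model of acetonitrile, 1.2 kcal/mol, is smaller than that of partner B, 26.4 kcal/mol. Between the distorted partners you then find an electronic interaction energy of -15.2 kcal/mol between the two distorted partners at the transition state at B3LYP-D3(BJ)/ma-def2-SVP (with p functions on hydrogen) in a conductor-like polarizable continuum model of acetonitrile. Start from the separated molecules and the path shows a barrier in electronic energy above the separated molecules at B3LYP-D3(BJ)/ma-def2-SVP (with p functions on hydrogen) in a conductor-like polarizable continuum model of acetonitrile that comes to 12.5 kcal/mol. Start from the complex and the calculation shows a barrier in electronic energy above the complex of the two partners at ωB97X-D/def2-TZVP//B3LYP-D3(BJ)/ma-def2-SVP (with p functions on hydrogen) in a conductor-like polarizable continuum model of acetonitrile that comes to 25.6 kcal/mol. The blind forecast of 26.0 kcal/mol for the barrier in electronic energy above the complex of the two partners at ωB97X-D/def2-TZVP//B3LYP-D3(BJ)/ma-def2-SVP (with p functions on hydrogen) in a conductor-like polarizable continuum model of acetonitrile lies 0.4 kcal/mol over the calculated value and counts as a hit.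

Which way does charge travel? The gap from the HOMO of partner A to the LUMO of partner B at B3LYP-D3(BJ)/ma-def2-SVP (with p functions on hydrogen), 6.1 eV, is smaller than the gap from the HOMO of partner B to the LUMO of partner A at B3LYP-D3(BJ)/ma-def2-SVP (with p functions on hydrogen), 7.0 eV. The charges are IAO charges and the bond orders are of Wiberg's kind, in the IAO basis, at B3LYP-D3(BJ)/ma-def2-SVP (with p functions on hydrogen). At the saddle point, partner A has given up 0.30 e of charge at the transition state, and partner B has taken up 0.30 e of charge at the transition state. Follow the atoms one by one. The chlorine shows a charge of -0.18 e on Cl6 at the reactant end of the path, then a charge of -0.68 e on Cl6 at the transition state. The sulfur shows a charge of 0.04 e on S5 at the reactant end of the path, then a charge of 0.25 e on S5 at the transition state.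

How far have the bonds come? The saddle point has S5-C7 with a bond order of 0.36 and C7-Cl6 with a bond order of 0.41. S5-C7 has made 38% of its change in bond order, and C7-Cl6 has made 57% of its change in bond order. The two forming and breaking bonds have made 48% of their change in bond order on average. The blind forecast that the transition state would be central holds: the saddle point is central.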